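The groups on and next to the reacting atoms can be read off the labelled reaction: `COC(=O)[c:5]1c(=O)o[cH:7][cH:4][cH:9]1.COC(=O)O[CH:3]=[CH2:6]>>COC(=O)O[C@@H:3]1[C@@:5]2(C(=O)OC)C(=O)O[C@H:7]([CH:4]=[CH:9]2)[CH2:6]1`. The step drawn here, read from left to right, is a Diels-Alder reaction of a 2-pyrone with an alkene. The pyrone carries a methyl ester on C5, and C5 is also bonded to the lactone carbonyl carbon and to C9. C7, the other end of the diene, carries one hydrogen and is bonded to the ring oxygen and to C4. The diene runs through C5, C9, C4 and C7. The ring oxygen links C7 to the lactone carbonyl carbon in the six-membered ring of the pyrone. The alkene partner is methyl vinyl carbonate. Its C3 bears one hydrogen and the oxygen of the methyl carbonate group, and its C6 is a methylene end with no substituent. Two bonds form: C5-C3 and C7-C6. C3-C6 drops to a single bond, C5-C9 and C4-C7 each drop to a single bond, and C9-C4 rises to a double bond. The lactone carbonyl carbon and the ring oxygen keep the bonds they had. The product is a bicyclic lactone with C5 and C7 as bridgeheads and a new six-membered carbocycle through C5, C3, C6, C7, C4 and C9. C5 now bears the ester, the lactone carbonyl, C3 and C9, with no hydrogen on it. C3 keeps its carbonate oxygen, and C6 is a ring methylene group bonded to C7. The geometries come from B3LYP-D3(BJ)/def2-SVP; the barriers, electronic energies in the gas phase, count from the separated molecules. 9.3 kcal/mol at B3LYP-D3(BJ)/def2-SVP, 15.8 kcal/mol at B3LYP-D3(BJ)/def2-TZVP: this step's barrier moves by +6.5 kcal/mol between the two. For that change the class's median is +4.8 kcal/mol over 36 steps computed alike; eight of ten lie between +3.5 kcal/mol and +6.1 kcal/mol; this step lies over the upper end of that span. A next step of this class computed alike: its barrier at B3LYP-D3(BJ)/def2-SVP plus the class's median, give or take 1.3 kcal/mol, is what to expect at B3LYP-D3(BJ)/def2-TZVP: it held in eight of ten or more of these steps. This step's own sum, 14.1 kcal/mol, misses its barrier at B3LYP-D3(BJ)/def2-TZVP by 1.7 kcal/mol: more than the allowance; without the median added the miss is 6.5 kcal/mol; this step is one of the 36 steps counted.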